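`CC(C)[C:9]1=[CH:1][CH2:7][S:3](=O)(=O)[CH2:2][CH:5]=[C:10]1C>>CC(C)/[C:9](=[C:10](\C)[CH:5]=[CH2:2])[CH:1]=[CH2:7].O=[S:3]=O`

`C[C:10]1=[CH:5][CH2:2][S:3](=O)(=O)[CH2:7][CH:1]=[C:9]1C#N>>C/[C:10]([CH:5]=[CH2:2])=[C:9](\C#N)[CH:1]=[CH2:7].O=[S:3]=O`

Each of the two reactions drawn here, read from left to right, is a cheletropic loss of sulfur dioxide from a 2,7-dihydrothiepine 1,1-dioxide to a hexa-1,3,5-triene whose middle double bond is cis along the chain.

Same in both: a seven-membered ring of six carbons and one sulfur. S3 carries two oxygens and stands between the methylene carbons C2 and C7. Going round the rest of the ring from C7: C1, C9, C10, C5, and back to C2. C9-C1 and C5-C10 are drawn as double bonds, C10-C9 as a single bond, and C10 has a methyl group. In both members C2-S3 and C7-S3 break, and S3 goes off with its two oxygens as sulfur dioxide. No new bond forms between atoms that were apart. C2-C5, C1-C7 and C10-C9 each rise to a double bond; C5-C10 and C9-C1 each drop to a single bond. What differs is the group on C9: an isopropyl group in the isopropyl member, a cyano group in the cyano member. That group sits directly on a ring carbon whose own bonds change, C9-C1 and C10-C9. It is not on a carbon that loses sulfur: C1 lies between C9 and C7, and C10 and C5 lie between C9 and C2. The organic product is an open chain of six carbons, running C2, C5, C10, C9, C1, C7, with C2 and C7 as its methylene ends and the methyl and the varied group still in place.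

Two barriers that lie 1.0 kcal/mol or less apart count as too close to call; the geometries come from B3LYP-D3(BJ)/def2-SVP for both levels; the barriers are given in electronic energy, in the gas phase; the zero of both barriers is the reactant at its lowest located minimum.

At M06-2X/def2-TZVP, the isopropyl member has a barrier of 38.8 kcal/mol and the cyano member one of 34.8 kcal/mol: the two lie 4.0 kcal/mol apart, and the cyano member has the lower barrier.

At ωB97M-V/def2-TZVP the barrier is 41.4 kcal/mol for the isopropyl member and 37.7 kcal/mol for the cyano member; the cyano member's is the lower by 3.7 kcal/mol.

With the change of level the isopropyl member's barrier moves by +2.6 kcal/mol and the cyano member's by +2.9 kcal/mol; with its sign, as the cyano member's barrier less the isopropyl member's, the gap reads -4.0 kcal/mol and then -3.7 kcal/mol: a move of 0.3 kcal/mol.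

With 128 pairs of 92 reactions of this class counted, a barrier's move has a median size of 2.8 kcal/mol, a gap's move one of 0.1 kcal/mol, and eight of ten gaps move by no more than 0.2 kcal/mol; the order that is called at M06-2X/def2-TZVP, in 71 pairs, stands at ωB97M-V/def2-TZVP in 66, is turned round in none and is too close to call in 5; the count takes in this pair too.

If a further pair of this class is in question, take the gap at M06-2X/def2-TZVP as the estimate of the gap at ωB97M-V/def2-TZVP, usually to within 0.2 kcal/mol; a single barrier is another matter: its median move, 2.8 kcal/mol, is at least twice the gap's, 0.1 kcal/mol; how true either level is lies outside these numbers.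

With 0.3 kcal/mol, the move of this pair's gap lies beyond the allowance of 0.2 kcal/mol; the pair's order holds: the cyano member has the lower barrier at M06-2X/def2-TZVP and at ωB97M-V/def2-TZVP.

How often such an estimate holds was counted on some computed cases of the class; for further cases it may hold less often.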